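`CC[C:8](C)=[N+:4]=[N-:2].FC(F)(F)OC[C:1]#[CH:9]`

On the diazo partner `CC[C:8](C)=[N+:4]=[N-:2]`, the carbon C8 carries an ethyl and a methyl group, and the end nitrogen N2 carries nothing. On the alkyne side, the terminal carbon C9 carries only its hydrogen, and the internal carbon C1 carries the chain that differs between the two reactions. In the trifluoromethoxy member that alkyne is `C#CCOC(F)(F)F`, and the reaction as drawn is `CC[C:8](C)=[N+:4]=[N-:2].FC(F)(F)OC[C:1]#[CH:9]>>CC[C@:8]1(C)[N:4]=[N:2][CH:9]=[C:1]1COC(F)(F)F`. In the acetoxymethyl member the alkyne is `C#CCCOC(C)=O`, and the reaction as drawn is `CC[C:8](C)=[N+:4]=[N-:2].CC(=O)OCC[C:1]#[CH:9]>>CC[C@:8]1(C)[N:4]=[N:2][CH:9]=[C:1]1CCOC(C)=O`.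

Both drawings close a ring of five atoms, two of them nitrogen. C8-C1 forms and N2-C9 forms, while C8-N4 drops to a single bond and C1-C9 drops to a double bond. In the trifluoromethoxy member the carbon bonded to C1 is a methylene that carries the oxygen of the trifluoromethoxy group directly. In the acetoxymethyl member the carbon bonded to C1 is also a methylene, and a second methylene stands between it and the ester oxygen. So the change sits next to C1, an atom that gains a bond, and the diazo partner stays as it was.

The forecaster reasoned that the diazo carbon would attack as the nucleophilic end and that the barrier would depend on how willing the alkyne was to accept electron density. It reasoned that an ester oxygen two methylenes away from C1 would pull only weakly on the triple bond. The forecaster expected the trifluoromethoxy oxygen on the carbon bonded to C1 to leave the triple bond more electron-poor. It expected an inductive effect alone and it guessed a size for the gap. From this the forecaster concluded that the trifluoromethoxy member would have the lower barrier.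

Unless something else is named, an energy here is an electronic energy at ωB97M-V/def2-TZVP on geometries from B3LYP-D3(BJ)/def2-SVP in the gas phase and a barrier is counted from the separated molecules. The blind forecast that the trifluoromethoxy member would have the lower barrier holds: the barrier in electronic energy above the separated molecules at ωB97M-V/def2-TZVP//B3LYP-D3(BJ)/def2-SVP in the gas phase for the acetoxymethyl member, 11.3 kcal/mol, is higher than that for the trifluoromethoxy member, 9.6 kcal/mol. On the size of the gap, the blind forecast of 1.5 kcal/mol for the gap by which the trifluoromethoxy member would lie below the other, both barriers taken in electronic energy above the separated molecules at ωB97M-V/def2-TZVP//B3LYP-D3(BJ)/def2-SVP in the gas phase, came out 0.2 kcal/mol too small, which counts as a hit. In the calculation, the barrier in electronic energy above the separated molecules at ωB97M-V/def2-TZVP//B3LYP-D3(BJ)/def2-SVP in the gas phase of the acetoxymethyl member lies 1.7 kcal/mol above that of the trifluoromethoxy member.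

The chain that was changed hangs off C1. The bond to ask about next is C8-C1, then N2-C9. For the transition states, bond orders are Wiberg bond orders in the IAO basis, at B3LYP-D3(BJ)/def2-SVP. C8-C1 and N2-C9 are about equally far along at the transition state of the trifluoromethoxy member. Setting the two structures side by side, the two members are about the same in the C8-C1 distance, the N2-C9 distance, the mean share of their change in bond order that the two forming bonds have made and the synchronicity, all at the transition state. As for the position on the path, the transition state is early in both members.

At the far end of the step, the reaction energy in electronic energy between the separate, relaxed molecules of the two sides at ωB97M-V/def2-TZVP//B3LYP-D3(BJ)/def2-SVP in the gas phase for the acetoxymethyl member, -61.1 kcal/mol, is higher than that for the trifluoromethoxy member, -62.9 kcal/mol. Back at the barriers, the barrier in electronic energy above the separated molecules at B3LYP-D3(BJ)/def2-SVP in the gas phase for the trifluoromethoxy member, 6.2 kcal/mol, is lower than that for the acetoxymethyl member, 7.5 kcal/mol.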